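Student: Given `c1c(-c2[c:7]c(c(N)cc2)N(C[CH:8]=[CH2:1])C(=O)c2ccccc2)occ1>>[CH:8]1[CH2:1][c:7]2c(N(C(c3ccccc3)=O)C1)c(N)ccc2-c1occc1`, which bonds change in this step, and how high is its barrier?

Tutor: Take the bonds in turn. C1-C7 has to form, and that is the one new bond as drawn. C1-C8, the double bond of the allyl group, falls to a single bond, and no bond is drawn as broken outright. In the product, the open valence sits on C8, whereas in the reactant it sits on C7. As drawn, the step is an attack of an aryl radical on an allyl group that makes a six-membered ring.

Now look at the groups around those atoms. C7 is a ring carbon of the benzene ring. One of its neighbours bears the furan ring, and the other bears the nitrogen of the amide. That nitrogen also carries the benzoyl group and a methylene group, which links it to C8. C1 is the terminal carbon of the allyl group, and an amino group stands on the benzene ring as well.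

So two questions arise. How close are C1 and C7 in the transition structure, and how much has C1-C8 stretched there? The optimised transition state has C1-C7 measuring 2.35 Å in the transition state and C1-C8 at 1.34 Å in the transition state. Set beside these stands C1-C8 at 1.32 Å at the path's start.

What is the barrier, then? Now the energies: values are gas-phase electronic energy, measured from the path's first minimum. The energies and coordinates were computed with a neural network potential, OrbMol v2. For this step, the computation shows a barrier that comes to 3.5 kcal/mol. A single starting conformer stands behind the barrier.

And where does the step finish? Next comes a -39.0 kcal/mol reaction energy from start to end of the path. The new ring has C1-C7 measuring 1.51 Å in the path's last minimum and C1-C8 at 1.49 Å at the product end of the path. The potential aims to copy ωB97M-V/def2-TZVPD.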